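Which groups sit on or next to the reacting atoms? The reaction as drawn is `C=[CH:2][O:7][CH2:6][O:8]CN>>[O:7]=[CH2:6].C=[CH:2][O:8]CN`. C6 is a methylene carbon between two oxygens, O7 and O8. O7 links it to C2, the inner carbon of a vinyl group, and O8 bears an aminomethyl group, whose nitrogen carries two hydrogens. The steps of one class all share one pattern of changing bonds between the same elements; in this step a carbon-oxygen bond forms, two carbon-oxygen bonds break and a carbon-oxygen single bond becomes a double bond; the members are steps that start from one molecule, taken from two public data sets and computed anew. Of a structure only the changing bonds, and which of them have an atom in common, decide on membership; 10 non-hydrogen atoms is the largest member's size.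

What stands on each side of the arrow? On the left is one open chain, `C=COCOCN`, an acetal of formaldehyde with seven non-hydrogen atoms. On the right are two molecules: formaldehyde, `C=O`, with two of those atoms, and the vinyl ether `C=COCN`, with the other five.

Which bonds change between the labelled atoms? C2-O7 breaks and C6-O8 breaks. C2-O8 forms, the new bond at the vinyl carbon, which now bears O8 and its aminomethyl group. C6-O7 rises to a double bond, and C6 now bears O7 and its two hydrogens.

What do the reacting atoms form at the saddle point? C2, O7, C6 and O8 form a ring of four atoms there.

B3LYP-D3(BJ)/def2-SVP, gas phase, for energies, geometries and harmonic frequencies alike; in this class one molecule passes through the saddle point, and both barriers count from the minimum at the reactant end of the path. No vibration is ever at rest; what all of them keep at absolute zero is the zero-point energy, and its change enters the barrier. With zero-point energy the barrier of this step reads 69.9 kcal/mol, in electronic energy 72.5 kcal/mol: they differ by the correction, -2.6 kcal/mol.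

The class is counted over 110 steps: their median correction is -2.7 kcal/mol, and four in five of them fall between -3.4 kcal/mol and -1.6 kcal/mol; the step told here lies inside that range. To estimate a further step of this class, take 2.7 kcal/mol off its electronic barrier and expect to be within 1.1 kcal/mol, as for at least four in five counted steps. On this step the rule predicts 69.8 kcal/mol, the calculation finds 69.9 kcal/mol, 0.1 kcal/mol away, inside the margin.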